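Look at the two molecules on the board, `[CH:8]#[N+:7][S-:1]` and `COC(=O)[CH:2]=[CH2:3]`, and start with what sits on the reacting atoms. The three-atom molecule is a chain running C8, N7, S1. C8 carries one hydrogen and is triple-bonded to N7, which bears the formal positive charge, and S1 at the far end bears the formal negative charge. In the alkene, the ester group sits on C2, while C3 is a bare methylene end. The two alkene carbons are therefore different, and the two ends of the chain are different too. What does that leave you to ask? Which end of the chain goes to which carbon.

There are two answers. On the path named substituted carbon at sulfur, the new bonds are C8-C3 and S1-C2, and the ester-bearing carbon ends up bonded to sulfur: `[CH:8]#[N+:7][S-:1].COC(=O)[CH:2]=[CH2:3]>>COC(=O)[C@H:2]1[S:1][N:7]=[CH:8][CH2:3]1`. On the path named substituted carbon at carbon, the new bonds are C8-C2 and S1-C3, and the ester-bearing carbon ends up bonded to the carbon end of the chain: `[CH:8]#[N+:7][S-:1].COC(=O)[CH:2]=[CH2:3]>>COC(=O)[C@H:2]1[CH:8]=[N:7][S:1][CH2:3]1`. Each product is a five-membered ring of sulfur, nitrogen and three carbons. Both paths pass through a transition state in which the ester carbonyl is s-cis to the reacting double bond.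

What would you forecast from the structures alone? The forecaster reasoned that the three-atom partner would push electrons into the alkene. It thought that C3 would accept them most readily because negative charge on C2 could spread into the ester carbonyl. It argued that the first new bond should therefore go to C3 and that C8 should make it. The forecaster expected that S1 would close onto C2 afterwards. The forecaster expected that the substituted carbon at sulfur path would have the lower barrier.

Unless something else is named, an energy here is an electronic energy at ωB97M-V/def2-TZVP on geometries from B3LYP-D3(BJ)/def2-SVP in the gas phase, and a barrier is counted from the separated molecules. On the two barriers, the blind forecast that the substituted carbon at sulfur path would have the lower barrier does not hold: the barrier in electronic energy above the separated molecules at ωB97M-V/def2-TZVP//B3LYP-D3(BJ)/def2-SVP in the gas phase on the substituted carbon at sulfur path, 5.2 kcal/mol, and that on the substituted carbon at carbon path, 5.2 kcal/mol, are about the same. How wide is the gap? The barrier in electronic energy above the separated molecules at ωB97M-V/def2-TZVP//B3LYP-D3(BJ)/def2-SVP in the gas phase of the substituted carbon at carbon path and that of the substituted carbon at sulfur path lie 0.0 kcal/mol apart, which counts as about the same. The substituted carbon at sulfur path and the substituted carbon at carbon path lie too close to name a winner.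

Now go to the saddle points themselves. Charges are IAO charges and bond orders are Wiberg bond orders in the IAO basis, at B3LYP-D3(BJ)/def2-SVP. Where on the way from reactants to product do they stand? The transition state is early in both paths. How far have the new bonds come? C8-C3 has covered 27% of the way to its product bond order at the transition state of the substituted carbon at sulfur path, and S1-C2 has covered 20% of the way to its product bond order. Turn to the other path: C8-C2 has covered 24% of the way to its product bond order at the transition state of the substituted carbon at carbon path, and S1-C3 has covered 29% of the way to its product bond order. S1-C3 and C8-C2 are about equally far along at the transition state of the substituted carbon at carbon path.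

Next, the charges, beginning with the two ends of the chain. The two paths are about the same in the charge on C8 and the charge on S1, all at the transition state. What about the alkene carbons, where the two paths differ in their partners? You find a charge of -0.27 e on C3 at the transition state of the substituted carbon at sulfur path and a charge of -0.18 e on C2. On the other path you find a charge of -0.22 e on C2 at the transition state of the substituted carbon at carbon path and a charge of -0.25 e on C3.

Now look at the two rings once they have closed. The reaction energy in electronic energy between the separate, relaxed molecules of the two sides at ωB97M-V/def2-TZVP//B3LYP-D3(BJ)/def2-SVP in the gas phase on the substituted carbon at carbon path, -51.7 kcal/mol, is higher than that on the substituted carbon at sulfur path, -53.1 kcal/mol. One more look at the two barriers, this time on the method that supplied the geometries: the barrier in electronic energy above the separated molecules at B3LYP-D3(BJ)/def2-SVP in the gas phase on the substituted carbon at sulfur path, 0.5 kcal/mol, and that on the substituted carbon at carbon path, 1.1 kcal/mol, are about the same.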